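Look at the two reactants as drawn before anything else. The first is `[H]/N=[CH:5]/[NH2:7]`: C5 bears one hydrogen, is double-bonded to an imine nitrogen and single-bonded to the amino nitrogen N7. The second is `N[CH:9]=[CH2:2]`: C9 bears an amino group and is double-bonded to the methylene carbon C2. The product is `[H]/N=[CH:5]/[CH2:2][CH:9](N)[NH2:7]`, a single molecule.

Which bonds have to change? Set reactants and product side by side. C5-C2 forms, and N7-C9 forms. N7-C5 breaks. C9-C2 drops to a single bond. The amino group has changed carbons, and C9 holds two amino groups in the product. How are the reacting atoms arranged at the saddle point? C5, C2, C9 and N7 make a ring of four atoms.

What would you guess from the structures alone? A forecaster who saw no numbers reasoned that a four-membered ring gives poor orbital overlap, so the barrier should be high. The forecaster thought that the amino group on C9 pushes electron density onto C2. It reasoned that the imine nitrogen makes C5 electrophilic, so the carbon-carbon bond should be made readily and the transfer of nitrogen should be the harder part. The forecaster argued that N7 donates into C5, and that this donation would have to be given up before N7 could bend toward C9. It reasoned that C9 would become electrophilic only as C2 pyramidalizes. The forecaster therefore expected a strongly stretched N7-C5 bond and a still distant N7-C9 contact, and it expected the breaking bond to be further along than the forming one.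

Now the geometry. The calculation gives 1.66 Å for C5-C2 and 1.96 Å for N7-C9 and 1.54 Å for N7-C5 at the transition state. On the incoming contact, the forecast of 2.25 Å for N7-C9 came out 0.29 Å too long. On the bond that breaks, the forecast of 1.95 Å for N7-C5 came out 0.41 Å too long.

How far has each bond come? A word on terms: by bond order is meant the Wiberg bond order in the IAO basis, by charge the IAO charge, at B3LYP-D3(BJ)/def2-SVP on the data set's geometries. The calculation finds that C5-C2 stands at 77% of its change in bond order at the transition state, and N7-C9 stands at 44% of its change in bond order. For the third bond, N7-C5 stands at 29% of its change in bond order. On the two bonds to nitrogen: the blind forecast that N7-C5 would be further along than N7-C9 at the transition state does not hold: N7-C9 is further along than N7-C5 at the transition state. For the fourth bond of the ring the calculation gives a C9-C2 bond order of 1.08 at the transition state. Where does that place the saddle point between the two sides? By the calculation, the three forming and breaking bonds have made 50% of their change in bond order on average, and the transition state is central.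

Where does the charge sit in the ring? The calculation puts -0.34 e on C2 at the transition state and 0.14 e on C5. On the other two ring atoms it puts -0.44 e on N7 and 0.10 e on C9.

Only now the energies. The convention: what follows is electronic energy at B3LYP-D3/TZVP in the gas phase wherever nothing else is named, with each barrier counted from the separate reactants, each as the data set optimised it on its own. The energies are the RGD1 data set's own, at B3LYP-D3/TZVP; the set assigned the saddle point to this reaction with a trained classifier and reports no path followed from it at a DFT level; bond orders and charges are ours, at B3LYP-D3(BJ)/def2-SVP on the data set's geometries. How high is the climb? The calculation gives a barrier of 52.3 kcal/mol in electronic energy at B3LYP-D3/TZVP in the gas phase (above the separate reactants, each as the data set optimised it on its own). On that height, the blind forecast of 50.0 kcal/mol for the barrier in electronic energy at B3LYP-D3/TZVP in the gas phase (above the separate reactants, each as the data set optimised it on its own) came out 2.3 kcal/mol too low. How do the two sides compare? The calculation gives a reaction energy of -8.3 kcal/mol in electronic energy at B3LYP-D3/TZVP in the gas phase (between the molecules of the two sides, each as the data set optimised it on its own). For the way back it gives a reverse barrier of 60.6 kcal/mol in electronic energy at B3LYP-D3/TZVP in the gas phase (above the product as the data set optimised it on its own).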